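Two bonds have to be made in `CO[C:8]([CH:6]=[CH2:2])=[CH2:4].O=C1C=CC(=O)[CH:3]=[C:7]1Br>>CO[C:8]1=[CH:6][CH2:2][C@@H:3]2C(=O)C=CC(=O)[C@:7]2(Br)[CH2:4]1`, C2-C3 and C4-C7, and three double bonds each give up one order: C2-C6, C8-C4 and C3-C7. The step drawn here, read from left to right, is a Diels-Alder reaction. The diene `[CH2:2]=[CH:6][C:8](=[CH2:4])OC` is an open chain of four carbons, running C2, C6, C8, C4, with the double bonds C2-C6 and C8-C4 at its two ends and the single bond C6-C8 between them. C2 and C4 are terminal methylene carbons. C6 carries one hydrogen. C8 carries the methoxy group, through its oxygen, and is an inner carbon of the chain, bonded to C4. The quinone `O=C1C=CC(=O)[C:7](Br)=[CH:3]1` is a six-membered ring with two carbonyl groups opposite each other and two carbon-carbon double bonds. One of these, C3-C7, is the reacting bond; the other, unlabelled, has a hydrogen on each of its carbons and stands outside the bond changes as drawn. C7 carries the bromine atom and C3 a hydrogen, and each of the two is bonded to one of the carbonyl carbons. C2 of the diene joins C3, the hydrogen-bearing carbon, and C4 joins C7, the bromine-bearing carbon. In the product `CO[C:8]1=[CH:6][CH2:2][C@@H:3]2C(=O)C=CC(=O)[C@:7]2(Br)[CH2:4]1`, a new six-membered ring runs C2, C3, C7, C4, C8, C6 and shares C3-C7 with the quinone ring, which retains both carbonyl groups and its unlabelled double bond. C6-C8 rises to a double bond, the one double bond of the new ring, with the methoxy group on C8. C7 now bears bromine, C3, C4 and a carbonyl carbon; C3 bears its hydrogen, C2, C7 and the other carbonyl carbon. Geometries from B3LYP-D3(BJ)/def2-SVP; on them electronic energies in the gas phase, barriers from the separated molecules. This step's numbers are for its exo transition state. 9.8 kcal/mol at B3LYP-D3(BJ)/def2-SVP, 16.9 kcal/mol at ωB97M-V/def2-TZVP: this step's barrier moves by +7.1 kcal/mol between the two. The class's own record, 3,831 steps computed alike: a median move of +6.7 kcal/mol, eight of ten from +4.2 kcal/mol to +8.0 kcal/mol: this step lies inside that span. Add the class's median to a barrier at B3LYP-D3(BJ)/def2-SVP: in eight of ten or more of these steps the sum lay within 2.5 kcal/mol of the barrier at ωB97M-V/def2-TZVP; on a next step of the class allow for as much. On this step itself 9.8 kcal/mol with the median added gives 16.5 kcal/mol, 0.4 kcal/mol from the 16.9 kcal/mol at ωB97M-V/def2-TZVP: within that allowance.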